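Which bonds change in the step `O=[N+]([O-])[C@@H]1[C@@H](C2CC2)[C@@H:6]2[CH:5]=[N:3][C@H:2]1[N:9]=[N:1]2>>O=[N+]([O-])[C@@H]1[C@@H](C2CC2)[CH:6]=[CH:5][N:3]=[CH:2]1.[N:1]#[N:9]`, and how high is its barrier? In the bicyclic reactant the bridgehead C2 bears one hydrogen and is bonded to the ring carbon that carries the nitro group, while the bridgehead C6 bears one hydrogen and is bonded to the ring carbon that carries the cyclopropyl group. Three bridges of two atoms each join C2 and C6: N9 and N1, linked by a double bond; N3 and C5, linked by a double bond, with one hydrogen on C5; and the two substituted carbons. As drawn, from left to right, this step is a retro-Diels-Alder loss of dinitrogen from the bridged adduct of an azine and an alkene or allene. C6-N1 breaks, and N9-C2 breaks in the same step. N1 and N9 make up the second product, dinitrogen `[N:1]#[N:9]`, in which N1-N9 rises to a triple bond. The other product is `O=[N+]([O-])[C@H]1[CH:2]=[N:3][CH:5]=[CH:6][C@@H]1C1CC1`, a six-membered ring of five carbons and N3. In this ring C6-C5 rises to a double bond, C2-N3 rises to a double bond, and N3-C5 drops to a single bond. In the steps of this class one molecule passes through the saddle point; either barrier is a height above the reactant at its lowest located minimum; energies, harmonic frequencies and geometries are from B3LYP-D3(BJ)/def2-SVP, gas phase. No vibration is ever at rest; what all of them keep at absolute zero is the zero-point energy, and its change enters the barrier. With zero-point energy the barrier of this step reads 5.4 kcal/mol, in electronic energy 7.3 kcal/mol: they differ by the correction, -1.9 kcal/mol. Four in five of 562 counted steps of the class show a correction from -2.0 kcal/mol to -1.7 kcal/mol, median -1.9 kcal/mol; this step's correction lies inside that range. The electronic barrier of a further step, lowered by 1.9 kcal/mol, estimates the barrier with zero-point energy; the margin, 0.2 kcal/mol, was enough for at least four in five counted steps. Here: 7.3 kcal/mol less 1.9 kcal/mol leaves 5.4 kcal/mol, against 5.4 kcal/mol computed: 0.0 kcal/mol apart, inside the margin.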